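Two paths start from the same two molecules. `C/[N+:7]([CH2-:2])=[CH:9]/[C:3](C)=O` carries a formal positive charge on N7 and a formal negative charge on the methylene end C2, with a methyl group on N7 and an acetyl group on C9. `C/[CH:1]=[CH:5]/C` holds the double bond C1-C5, with one methyl group on each of its two carbons. Path 2 is drawn as `C/[N+:7]([CH2-:2])=[CH:9]/[C:3](C)=O.C/[CH:1]=[CH:5]/C>>C[N:7]1[CH2:2][C@H:5](C)[C@@H:1](C)[C@H:9]1[C:3](C)=O`, and path 1 as `C/[N+:7]([CH2-:2])=[CH:9]/[C:3](C)=O.C/[CH:1]=[CH:5]/C>>C[N:7]1[CH2:2][C@@H:5](C)[C@H:1](C)[C@H:9]1[C:3](C)=O`. The bonds are the same on both: C9-C1 forms, joining the carbon that bears the acetyl group to one alkene carbon, C2-C5 forms, joining the methylene end to the other, and C1-C5 and N7-C9 each drop to a single bond. Each product holds a five-membered ring with one nitrogen atom, and its formal charges are gone. The ring runs N7, C2, C5, C1, C9, with the methyl group still on N7, the acetyl group on C9 and a methyl group on each of C1 and C5.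

What separates the paths is the name of the product, not its bonds. Path 2 ends in `C[C:3](=O)[C@@H:9]1[C@H:1](C)[C@@H:5](C)[CH2:2][N:7]1C` and path 1 in `C[C:3](=O)[C@@H:9]1[C@@H:1](C)[C@H:5](C)[CH2:2][N:7]1C`. These are stereoisomers: the handedness written at C9 is alike, while that written at C1 and at C5 is reversed. How far have the new bonds come at each transition state? What barrier does each path show? Does anything at the two transition states set them apart?

Both transition states are s-cis: the non-reacting carbonyl group on C9 has its oxygen on the same side of its bond to C9 as the double bond to N7. To follow the bonds, note that the bond orders are of Wiberg's kind, in the IAO basis and the charges are IAO charges, at B3LYP-D3(BJ)/def2-SVP. As to the place of the saddle point along the way, the transition state is early in both paths. Taking the bond to the methylene end on each path, C2-C5 has covered 43% of the way to its product bond order at the transition state of path 2, and C2-C5 has covered 38% of the way to its product bond order at the transition state of path 1. Which of the two new bonds has come further on path 2? At the transition state of path 2, C9-C1 is less advanced than C2-C5.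

Now the energies: here the level is ωB97M-V/def2-TZVP//B3LYP-D3(BJ)/def2-SVP in the gas phase, energies are told in electronic energy and a barrier is measured from the separated molecules, save where something else is named. For these two transition states, the barrier in electronic energy above the separated molecules at ωB97M-V/def2-TZVP//B3LYP-D3(BJ)/def2-SVP in the gas phase on path 1, 8.1 kcal/mol, and that on path 2, 8.9 kcal/mol, are about the same. Stated as a gap, the barrier in electronic energy above the separated molecules at ωB97M-V/def2-TZVP//B3LYP-D3(BJ)/def2-SVP in the gas phase of path 2 and that of path 1 lie 0.8 kcal/mol apart, which counts as about the same. On the verdict, path 1 and path 2 lie too close to name a winner.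

The two transition states can then be set side by side. Across the changes at the reacting atoms, the two paths are about the same in the share of its change in bond order that C9-C1 has made, the charge on C9, the charge on C1 and the charge on C5, all at the transition state. C2 is the atom drawn with the formal negative charge in the starting structure. The calculation places -0.18 e on C2 at the transition state of path 2 and -0.20 e on C2 at the transition state of path 1.

What reaction energy does each product come to? Path 2 has a reaction energy on path 2 of -55.7 kcal/mol in electronic energy between the separate, relaxed molecules of the two sides at ωB97M-V/def2-TZVP//B3LYP-D3(BJ)/def2-SVP in the gas phase. Path 1 has a reaction energy on path 1 of -56.7 kcal/mol in electronic energy between the separate, relaxed molecules of the two sides at ωB97M-V/def2-TZVP//B3LYP-D3(BJ)/def2-SVP in the gas phase.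

The barriers can also be read from the method that gave the geometries: the barrier in electronic energy above the separated molecules at B3LYP-D3(BJ)/def2-SVP in the gas phase on path 1, 3.9 kcal/mol, and that on path 2, 3.5 kcal/mol, are about the same.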